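`C[N+:5](=[CH2:8])[C-:3](C#N)[C:1](C)=[O:9]`

Which quantity moves along with the barrier when we change nothing but the group on C1? Let us put the reaction on the board and take our time, starting with the methyl member: `C[N+:5](=[CH2:8])[C-:3](C#N)[C:1](C)=[O:9]>>C[N:5]1[CH2:8][O:9][C:1](C)=[C:3]1C#N`.

On the left we have an open chain. A methylene end, C8, is doubly bonded to the cationic N5, which also bears a methyl group. Next to N5 stands C3, with the formal negative charge and a cyano group, and next to C3 stands the carbonyl carbon C1 with its oxygen O9. One new bond is drawn: C8-O9 forms, and no bond breaks outright. In the same step, N5-C8 drops to a single bond, C1-O9 drops to a single bond, and C3-C1 rises to a double bond. The product `C[C:1]1=[C:3](C#N)[N:5](C)[CH2:8][O:9]1` contains a five-membered ring. That ring holds N5, C8, O9, C1 and C3. All four members share this skeleton, and in all four O9 is the atom that takes up the new bond to C8.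

So what differs? The group on C1, bonded directly to an atom whose bonds change. In `C=[N+](C)[C-](C#N)C(C)=O` it is a methyl group, in `C=[N+](C)[C-](C#N)C(=O)C(F)(F)F` a trifluoromethyl group, in `C=[N+](C)[C-](C#N)C=O` a hydrogen atom, and in `C=[N+](C)[C-](C#N)C(=O)C(C)(C)C` a tert-butyl group. We can sort them as drawn. The methyl and tert-butyl members attach a carbon with three hydrogens in one case and three methyl groups in the other. The trifluoromethyl member attaches a carbon with three fluorines, and the hydrogen member attaches no carbon there at all.

How high is the climb for each? Energies are given in electronic energy at ωB97M-V/def2-TZVP//B3LYP-D3(BJ)/def2-SVP in the gas phase, unless something else is named, and a barrier is counted from the reactant at its lowest located minimum. Setting the methyl member beside the trifluoromethyl member, the barrier in electronic energy above the reactant at its lowest located minimum at ωB97M-V/def2-TZVP//B3LYP-D3(BJ)/def2-SVP in the gas phase for the methyl member, 7.6 kcal/mol, is lower than that for the trifluoromethyl member, 9.0 kcal/mol. For the remaining pair, the barrier in electronic energy above the reactant at its lowest located minimum at ωB97M-V/def2-TZVP//B3LYP-D3(BJ)/def2-SVP in the gas phase for the tert-butyl member, 6.4 kcal/mol, is lower than that for the hydrogen member, 8.6 kcal/mol. Across the four members we have a range of 2.6 kcal/mol between the lowest and the highest value of the barrier in electronic energy above the reactant at its lowest located minimum at ωB97M-V/def2-TZVP//B3LYP-D3(BJ)/def2-SVP in the gas phase in the series.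

Where on the path does the saddle point sit? By bond order is meant the Wiberg bond order in the IAO basis, by charge the IAO charge, at B3LYP-D3(BJ)/def2-SVP. Looking at all four, the transition state is early in all four members. What distance separates the two atoms of the new bond at that point? The calculation finds C8-O9 measuring 2.05 Å at the transition state of the methyl member and C8-O9 measuring 2.00 Å at the transition state of the trifluoromethyl member. The optimised structures of the remaining pair have C8-O9 measuring 2.01 Å at the transition state of the hydrogen member and C8-O9 measuring 2.03 Å at the transition state of the tert-butyl member.

And what charge does the oxygen carry there? The saddle points present O9 with a charge of -0.44 e at the transition state of the methyl member and O9 with a charge of -0.42 e at the transition state of the trifluoromethyl member. For the remaining pair we have O9 with a charge of -0.42 e at the transition state of the hydrogen member and O9 with a charge of -0.43 e at the transition state of the tert-butyl member.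

Now we set the open reactant against the closed ring. In rising order of the reaction energy in electronic energy between the separate, relaxed molecules of the two sides at ωB97M-V/def2-TZVP//B3LYP-D3(BJ)/def2-SVP in the gas phase: the tert-butyl member, -10.4 kcal/mol, and the methyl member, -9.5 kcal/mol, about the same; the hydrogen member, -7.3 kcal/mol, and the trifluoromethyl member, -6.4 kcal/mol, about the same. Does the reaction energy go along with the barrier here?

Among the four members, in every pair that differs in both, the lower barrier in electronic energy above the reactant at its lowest located minimum at ωB97M-V/def2-TZVP//B3LYP-D3(BJ)/def2-SVP in the gas phase goes with the lower reaction energy between the separate, relaxed molecules of the two sides; in one further pair the barrier differs though the reaction energy does not.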